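What sits on the reacting atoms? One molecule is the diene `[CH2:3]=[CH:5][CH:7]=[CH2:6]`, a chain of four carbons, C3, C5, C7 and C6, that bear hydrogen and nothing else. The other is `CO/[CH:8]=[CH:9]/C=O`. Its two alkene carbons each bear one group: C8 holds a methoxy group, C9 holds an aldehyde group, and the two groups stand trans across the double bond. The diene is symmetric as drawn, so C3 and C6 are alike. C8 and C9 are different.

Which bonds change? Both paths run one and the same reaction, `[CH2:3]=[CH:5][CH:7]=[CH2:6].CO/[CH:8]=[CH:9]/C=O>>CO[C@@H:8]1[CH2:3][CH:5]=[CH:7][CH2:6][C@H:9]1C=O`. Two bonds form: C3-C8 forms and C6-C9 forms. C5-C7 rises to a double bond. C3-C5 drops to a single bond, C7-C6 drops to a single bond, and C8-C9 drops to a single bond. The product is `CO[C@@H:8]1[CH2:3][CH:5]=[CH:7][CH2:6][C@H:9]1C=O`. Its ring holds six carbons, with the methoxy group on C8 and the aldehyde group on the neighbouring C9.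

Where, then, is the fork? It lies in the name of the path, with the bonds the same on both. One path goes by the endo transition state and the other by the exo transition state. At each of them the reacting atoms form a ring of six atoms, and the aldehyde carbonyl group is s-cis to the reacting C8-C9 double bond.

Can the structures alone say which name goes with the lower barrier? The forecaster judged that with four bare diene carbons the choice would come down to electronics. The forecaster reasoned that in the endo arrangement the carbonyl carbon would lie beneath C5 and C7. It thought that overlap between the carbonyl and the pi system of the diene would stabilize that transition state. The forecaster reasoned that on the exo path the methoxy oxygen would meet the diene pi cloud with some repulsion. The forecaster argued that electronic energies would keep the attraction on the endo side. The forecaster expected that the endo path would have the lower barrier.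

The level is ωB97M-V/def2-TZVP//B3LYP-D3(BJ)/def2-SVP in the gas phase and the energies are given in electronic energy, unless something else is named; a barrier is counted from the separated molecules. On the two barriers: the blind forecast that the endo path would have the lower barrier does not hold: the barrier in electronic energy above the separated molecules at ωB97M-V/def2-TZVP//B3LYP-D3(BJ)/def2-SVP in the gas phase on the endo path, 24.6 kcal/mol, and that on the exo path, 25.1 kcal/mol, are about the same.

How far apart do they stand? The barrier in electronic energy above the separated molecules at ωB97M-V/def2-TZVP//B3LYP-D3(BJ)/def2-SVP in the gas phase of the exo path and that of the endo path lie 0.5 kcal/mol apart, which counts as about the same. The endo path and the exo path lie too close to name a winner.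

What do the two transition states look like inside? By bond order is meant the Wiberg bond order in the IAO basis, by charge the IAO charge, at B3LYP-D3(BJ)/def2-SVP. Each saddle point has two new bonds in the making, one at the methoxy end of the alkene and one at the aldehyde end. Are the two equally far on? Start with the endo geometry: at the endo transition state, C3-C8 is further along than C6-C9. Turning to the exo geometry, at the exo transition state, C6-C9 is less advanced than C3-C8.

Do the paths differ in these shares, or in the charges on the four carbons that join up? Set side by side, the two paths are about the same in the share of its change in bond order that C3-C8 has made, the share of its change in bond order that C6-C9 has made, the charge on C3, the charge on C6, the charge on C8 and the charge on C9, all at the transition state.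

What of the far end of the reaction? Both paths start from the same two molecules and arrive at the same drawn product. In the calculation, the reaction energy in electronic energy between the separate, relaxed molecules of the two sides at ωB97M-V/def2-TZVP//B3LYP-D3(BJ)/def2-SVP in the gas phase on the endo path, -37.8 kcal/mol, and that on the exo path, -37.8 kcal/mol, are about the same.

The method that optimised the structures yields barriers of its own. The barrier in electronic energy above the separated molecules at B3LYP-D3(BJ)/def2-SVP in the gas phase on the endo path, 18.3 kcal/mol, and that on the exo path, 18.6 kcal/mol, are about the same.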